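Question: in the rearrangement `C[C:2]1([O:7][C:8](=O)O)C[O:6]1>>C[C:2](C[O:6][C:8](=O)O)=[O:7]`, how high is the barrier, how long are the changing bonds at the saddle point, and where on the path does that saddle point lie?

The forecaster could see the two drawn structures, the bonds that change, the method and the medium; it could see no energy, no length and no bond order. The reactant `C[C:2]1([O:7][C:8](=O)O)C[O:6]1` has a three-membered ring made of C2, a methylene carbon and O6. C2 also carries a methyl group and O7, and O7 is bonded to the carbonate carbon C8. In the product `C[C:2](=[O:7])C[O:6][C:8](=O)O` the ring is gone. C2-O6 breaks, C8-O6 forms, C8-O7 breaks, and C2-O7 rises to a double bond. O6 stays on the methylene carbon throughout, so the carbonate group ends up on the oxygen of that carbon while C2 becomes a ketone carbon.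

The forecaster reasoned that positive charge building on C2 during ring opening would be steadied by the lone pairs of O7 and by the methyl group. It therefore expected C2-O6 to be stretched a good deal at the saddle point. The forecaster thought that O7 would still be tied to C8 while C2 was developing its double bond to O7, so that C8-O7 should be lengthened only moderately there. The forecaster judged ring opening at such a carbon to be easy and the rearrangement to release much energy, so the barrier should be moderate. For the position of the saddle point, the forecaster expected a place midway along the path.

Now the calculation, geometry before energy. At the saddle point the reacting atoms C2, O6, C8 and O7 form a ring of four atoms, and the structure has a single imaginary frequency of 485i cm-1. The ring-opening bond comes out of the optimisation with a C2-O6 distance of 1.39 Å at the reactant end of the path, and the saddle point shows a C2-O6 distance of 1.98 Å at the transition state. On this bond, the forecast of 2.00 Å for C2-O6 is 0.02 Å longer than the calculated value and counts as a hit. The bond from the carbonate carbon to O7 starts with a C8-O7 distance of 1.34 Å at the reactant end of the path and reaches a C8-O7 distance of 1.53 Å at the transition state. The forecast of 1.52 Å for C8-O7 is 0.01 Å shorter than the calculated value and counts as a hit. The new bond is found with a C8-O6 distance of 1.96 Å, against a C8-O6 distance of 1.34 Å at the product end of the path.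

The next question is how far each bond has come. A word on definitions: the bond orders are of Wiberg's kind, in the IAO basis and the charges are IAO charges. By that count, C2-O6 stands at 65% of its change in bond order at the transition state, while C8-O7 stands at 35% of its change in bond order and C8-O6 stands at 30% of its change in bond order. For the three bonds as a set, on average the three forming and breaking bonds stand at 43% of their change in bond order. As to where that places the saddle point, the blind forecast that the transition state would be central holds: this is a central transition state.

What remains is the energy, and a convention is needed for it: unless something else is named, an energy here is an electronic energy at B3LYP-D3(BJ)/def2-SVP in the gas phase, and a barrier is counted from the minimum at the reactant end of the path. The two ends of the path are separated by a reaction energy in electronic energy between the minima at the two ends of the path at B3LYP-D3(BJ)/def2-SVP in the gas phase that comes to -25.0 kcal/mol. Single points with two further functionals yield a barrier in electronic energy above the minimum at the reactant end of the path at M06-2X/def2-TZVP//B3LYP-D3(BJ)/def2-SVP in the gas phase that comes to 47.6 kcal/mol. The other of the two gives a barrier in electronic energy above the minimum at the reactant end of the path at ωB97M-V/def2-TZVP//B3LYP-D3(BJ)/def2-SVP in the gas phase that comes to 42.1 kcal/mol. With the functional of the geometries themselves, the climb to the four-membered saddle point is a barrier in electronic energy above the minimum at the reactant end of the path at B3LYP-D3(BJ)/def2-SVP in the gas phase that comes to 40.1 kcal/mol. Regarding that height, the blind forecast of 28.0 kcal/mol for the barrier in electronic energy above the minimum at the reactant end of the path at B3LYP-D3(BJ)/def2-SVP in the gas phase lies 12.1 kcal/mol under the calculated value.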